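A: In `C[C@@H:9]1[C:3](=O)[CH:1]=[C:6]1c1ccoc1>>C/[CH:9]=[C:6](\c1ccoc1)[CH:1]=[C:3]=O` one bond has to break, C3-C9, and no new bond joins atoms that stood apart in the reactant.

B: That leaves the other bonds of the ring. What do they have to do?

A: C3-C1 rises to a double bond, C6-C9 rises to a double bond, and C1-C6 drops to a single bond. Each of these three carbon-carbon links is already there in the reactant.

B: Name the step as drawn.

A: As drawn, from left to right, this step is an electrocyclic ring opening of a cyclobutenone to a vinylketene.

B: Give me the substituents, so that I can place the labels.

A: The reactant holds a four-membered carbon ring that carries a carbonyl oxygen, a methyl group and a furan ring. The oxygen stands on C3, the methyl group on C9, the furan ring on C6, and C1 bears one hydrogen.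

B: And on the other side of the arrow?

A: C9 still has its methyl group and one hydrogen, and it is doubly bonded to C6. C6 keeps the furan ring and is singly bonded to C1. C3 is doubly bonded to both C1 and its oxygen. The reactant is drawn with a defined configuration at C9, the product with a defined geometry at C6-C9.

B: Fix the terms for the walk along the path.

A: The setting, unless another is named: electronic energy, B3LYP-D3(BJ)/def2-SVP, the gas phase; a barrier is measured from the minimum at the reactant end of the path. By bond order is meant the Wiberg bond order in the IAO basis, by charge the IAO charge.

B: Start with C3-C9, the bond that breaks. How long is it at the opening of the stretch in which the bonds change, and what is the energy there?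

A: 1% into the stretch of the path in which the bonds change, the electronic energy at B3LYP-D3(BJ)/def2-SVP in the gas phase stands at 10.3 kcal/mol above the minimum at the reactant end of the path; C3-C9 is 1.65 Å long (bond order 0.86).

B: Stay with C3-C9. What are its length and bond order at the next point, and what is the energy there?

A: 49% into that stretch the energy stands at 24.2 kcal/mol; C3-C9 is 2.05 Å long (bond order 0.50). The point at 49% of that stretch is not the path's end: its energy stands 22.3 kcal/mol above the minimum at the product end of the path. For the step, the calculation finds a reaction energy of 1.9 kcal/mol between the minima at the two ends of the path, in electronic energy at B3LYP-D3(BJ)/def2-SVP in the gas phase.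

B: Where does the transition state lie?

A: 54% of the stretch of the path in which the bonds change lies before the transition state. Judged by how far the bond change has come at the transition state, 56% (under 40% early, over 60% late), the transition state is central; the per cent of the stretch says where it lies on the way, which is another measure.

B: How high is the barrier?

A: The step faces a barrier above the minimum at the reactant end of the path, in electronic energy at B3LYP-D3(BJ)/def2-SVP in the gas phase that comes to 24.5 kcal/mol. Right beside it stands a barrier above the minimum at the reactant end of the path, in electronic energy at ωB97M-V/def2-TZVP//B3LYP-D3(BJ)/def2-SVP in the gas phase that comes to 27.3 kcal/mol.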